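Three groups stand on the atoms of the ring in `C[c:9]1[n:6][n:2](-c2ccccc2Cl)[c:1](=O)[o:7]1`: a methyl group on C9, an ortho-chlorophenyl group on N2 and a carbonyl oxygen on C1. N6 and O7 carry no substituent, and no atom of the ring bears hydrogen. The reaction as drawn is `C[c:9]1[n:6][n:2](-c2ccccc2Cl)[c:1](=O)[o:7]1>>C[C:9]#[N+:6][N-:2]c1ccccc1Cl.O=[C:1]=[O:7]`. The step drawn here, read from left to right, is a loss of carbon dioxide from a 1,3,4-oxadiazol-2(3H)-one to a nitrile imine.

The reactant is a five-membered ring, read round as C9, N6, N2, C1 and O7, with O7 joined to both C9 and C1. C1 is bonded only to heteroatoms: N2, O7 and the carbonyl oxygen. N2 has three neighbours, namely N6, C1 and the chlorophenyl group. C9 has N6, O7 and the methyl carbon as its neighbours. The reactant as drawn has no formal charges.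

Two bonds of the ring break, C9-O7 and N2-C1, and these two breaks cut the ring into two fragments. No hydrogen moves in the step, and neither the methyl group nor the chlorophenyl group changes its point of attachment. One fragment holds C1, O7 and the carbonyl oxygen. Here C1-O7 rises to a double bond, and C1 now bears two doubly bonded oxygens, in `O=C=O`. The other fragment is the open chain `C[C:9]#[N+:6][N-:2]c1ccccc1Cl`. In it, C9-N6 is a triple bond as drawn, N6 carries a formal positive charge, and N2, the end of the chain, carries a formal negative charge.

Geometries from B3LYP-D3(BJ)/def2-SVP; on them electronic energies in the gas phase, barriers from the reactant at its lowest located minimum. Between B3LYP/def2-SVP and B3LYP-D3(BJ)/def2-SVP this step's barrier moves by 0.0 kcal/mol: from 50.8 kcal/mol to 50.8 kcal/mol. In its class, 54 steps computed alike, the same change comes to +0.1 kcal/mol in the median and to between -0.1 kcal/mol and +0.2 kcal/mol in eight of ten: this step lies inside that span. Between B3LYP/def2-SVP and B3LYP-D3(BJ)/def2-SVP the class's median move is small, +0.1 kcal/mol: on a next step of this class computed alike it is the allowance that counts: 0.2 kcal/mol around the barrier at B3LYP/def2-SVP with the median added, as in eight of ten or more of these steps. For this step the sum is 50.9 kcal/mol and the barrier at B3LYP-D3(BJ)/def2-SVP 50.8 kcal/mol: 0.1 kcal/mol apart, within the allowance; with nothing added the two barriers lie 0.0 kcal/mol apart; this step is itself among the 54 steps counted.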